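Start with what the forecaster could see, and what it could not. It saw the drawn structures, the list of bonds that change, the level and the medium. It saw no energy, no length and no bond order from the calculation. You are in the same position for the next few minutes, so look at the molecule with me.

The reactant is `C=C(C)C(O)C(=O)OC`, and with labels it reads `C=[C:8](C)[CH:2](O)[C:1](=O)[O:5]C`. C2 carries the hydroxyl group. On one side C2 is joined to the ester carbon C1, on the other to the alkene carbon C8, which also bears a methyl group. O5 is the ester oxygen that carries the methyl group of the ester. What has to happen? The bond C8-O5 forms. The bond C2-C8 breaks. The bond C1-O5 breaks. Two fragments come out of this, `O=[C:1]=[CH:2]O` and `C=[C:8](C)[O:5]C`. The atoms O5, C1, C2 and C8 are the ones that react.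

How did the forecaster get from this to its guesses? The forecaster reasoned that an oxygen moving across a carbon-carbon bond in a small ring would lack good orbital overlap, so that the barrier should be large. It thought that the groups at hand would give only weak help. The hydroxyl group on C2 was expected to stabilise the growing ketene only weakly, and the methyl group on C8 was expected to ease a developing positive character there only a little. The forecaster judged the ester oxygen to be a poor leaving group from a carbonyl carbon. The forecaster assumed that the two products would be less stable than the ester, so that the reaction should cost energy. From that cost it inferred that the transition state would look like the products. The breaking C2-C8 bond should then be considerably stretched, and the new C8-O5 bond should be fairly advanced.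

Now to the calculation, and geometry comes before energy. In the optimised saddle point the reacting atoms form a ring of four atoms. Where does the new bond stand in it? The structure has C8-O5 at 1.68 Å at the transition state, against C8-O5 at 1.36 Å at the product end of the path. On this distance, the blind forecast of 1.95 Å for C8-O5 at the transition state was 0.27 Å too long. And the carbon-carbon bond that goes? The path starts with C2-C8 at 1.53 Å at the reactant end of the path and reaches C2-C8 at 2.17 Å at the transition state. The forecast of 2.15 Å for C2-C8 was 0.02 Å too short, which counts as a hit. One bond of the ring remains. For it the computed structures show C1-O5 at 1.33 Å at the reactant end of the path and C1-O5 at 1.49 Å at the transition state.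

How high is the saddle point? One convention is needed here: unless something else is named, an energy here is an electronic energy at ωB97M-V/def2-TZVP on geometries from B3LYP-D3(BJ)/def2-SVP in the gas phase, and a barrier is counted from the minimum at the reactant end of the path. With the geometries kept fixed you can compare three functionals: keeping the structures of the saddle point and of the minima on both sides as B3LYP-D3(BJ)/def2-SVP gave them, the barrier in electronic energy above the minimum at the reactant end of the path in the gas phase is 92.4 kcal/mol at B3LYP-D3(BJ)/def2-SVP, 97.5 kcal/mol at M06-2X/def2-TZVP and 97.5 kcal/mol at ωB97M-V/def2-TZVP. As for the height, the blind forecast of 62.0 kcal/mol for the barrier in electronic energy above the minimum at the reactant end of the path at ωB97M-V/def2-TZVP//B3LYP-D3(BJ)/def2-SVP in the gas phase was 35.5 kcal/mol too low. The other end of the path lies at a 43.7 kcal/mol reaction energy in electronic energy between the minima at the two ends of the path at ωB97M-V/def2-TZVP//B3LYP-D3(BJ)/def2-SVP in the gas phase.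

How far have the bonds come at the top? A second convention: bond orders are Wiberg bond orders in the IAO basis and charges are IAO charges, at B3LYP-D3(BJ)/def2-SVP. Taking the bonds one at a time, C8-O5 has made 52% of its change in bond order at the transition state, C2-C8 has made 65% of its change in bond order, and C1-O5 has made 34% of its change in bond order. Along the path the bonds change in one stage. For the whole set, the three forming and breaking bonds have made 50% of their change in bond order on average at the transition state. That brings you to the place of the saddle point on the path: the blind forecast that the transition state would be late does not hold: the saddle point is central.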